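`CC[C:9]#[N+:5][CH-:1]/[C:8](C)=[N:4]/c1ccncc1`

Which bonds differ between the two sides of this step, and what sits at its reacting atoms? An ethyl group sits on C9, a methyl group sits on C8, C1 carries one hydrogen, and N4 bears a pyridyl ring, attached through the ring carbon opposite the pyridine nitrogen: `CC[C:9]#[N+:5][CH-:1]/[C:8](C)=[N:4]/c1ccncc1>>CC[c:9]1[n:5][cH:1][c:8](C)[n:4]1-c1ccncc1`. The step drawn here, read from left to right, is a ring closure of a C-imidoyl nitrile ylide to an imidazole. The left side is one open-chain molecule, `CC[C:9]#[N+:5][CH-:1]/[C:8](C)=[N:4]/c1ccncc1`. The atoms C9, N5, C1, C8 and N4 make up its chain, with C9 and N4 at the ends. C9 is triply bonded to N5, which holds the formal plus charge, the formal minus charge stands on C1, and C8 is doubly bonded to N4. The right side is also one molecule, `CC[c:9]1[n:5][cH:1][c:8](C)[n:4]1-c1ccncc1`, an imidazole with a five-membered ring and the pyridyl group on a ring nitrogen. The one new bond is C9-N4, which joins the two ends of the chain and closes the ring. No bond breaks. Written with alternating bonds, the ring has C9-N5 as a double bond where the left side has a triple bond. C8-N4 drops to a single bond. C1-C8 rises to a double bond. The right side carries no formal charge. Energies, geometries and harmonic frequencies alike come from B3LYP-D3(BJ)/def2-SVP, gas phase; in this class one molecule becomes another; each reaction energy is the difference between the reactant and the product, each at its lowest located minimum: what the product side has, less what the reactant side has; each species counts as an ideal gas at 1 atm, 298.15 K; what is called the entropy term is minus the temperature times the change of entropy: plus where entropy is lost, minus where it is gained. This step has an electronic reaction energy of -53.5 kcal/mol; in free energy it stands at -48.5 kcal/mol: a correction of +5.0 kcal/mol. This correction is made of +1.8 kcal/mol in zero-point energy and thermal enthalpy and +3.2 kcal/mol in the entropy term. Taking every class together, over 17,607 computed steps in which one molecule becomes another, none larger than 26 non-hydrogen atoms, the middle one of the corrections is +0.1 kcal/mol; four in five stay between -1.6 kcal/mol and +3.1 kcal/mol; where no class is known, the rule by the count of molecules adds nothing to the electronic reaction energy; keep a margin of 3.0 kcal/mol. For the 77 steps counted in this class alone the correction has a median of +4.9 kcal/mol and spans +3.8 kcal/mol to +5.8 kcal/mol in four cases of five; this step's own correction lies inside that range. With the class known, add 4.9 kcal/mol to a further step's electronic reaction energy to get the one in free energy, with a margin of 1.1 kcal/mol (how far that range reaches from its median: at least four in five of the counted steps stay within that margin); neither margin says how accurate a reaction energy is at this level: each measures the spread of the correction. Here the rule by the count of molecules leaves -53.5 kcal/mol as it stands, and the calculation gives -48.5 kcal/mol: a gap of 5.0 kcal/mol, outside that rule's margin of 3.0 kcal/mol. The class's rule, worked likewise: -53.5 kcal/mol plus 4.9 kcal/mol gives -48.6 kcal/mol, and that lies 0.1 kcal/mol from the computed -48.5 kcal/mol, inside the class's margin of 1.1 kcal/mol; here the class's rule comes nearer. For steps of this kind the more reliable ωB97M-V/def2-TZVP puts the electronic reaction energy about 7 kcal/mol lower than B3LYP-D3(BJ)/def2-SVP does, which would make it about -60 kcal/mol for this step.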